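Bonds that change in `C=C[C:6]#[N+:3][O-:8].CC(=O)O[CH:9]=[C:2](C)C>>C=C[C:6]1=[N:3][O:8][C@@H:9](OC(C)=O)[C:2]1(C)C`: C6-C2 and O8-C9 form, C6-N3 drops to a double bond, C2-C9 drops to a single bond. N3-O8 is drawn as a single line on both sides of the arrow, though the formal charges on N3 and O8 are gone in the product.

Left partner, `C=C[C:6]#[N+:3][O-:8]`, is a nitrile oxide: a chain of C6, N3 and O8, with a triple bond between C6 and N3, a plus charge on N3 and a minus charge on the terminal O8. C6 also carries a vinyl group, and the double bond of that group is on none of my lists of changes: it reaches the product as drawn.

Right partner, `CC(=O)O[CH:9]=[C:2](C)C`, has one carbon-carbon double bond, between C9 and C2. C9 carries a hydrogen and the oxygen of the acetoxy group; C2 carries two methyl groups. The reacting positions are the two ends of the chain and the two ends of that double bond. Matching them up from the drawing: C6 bonds to C2, the carbon with the two methyls, and O8 bonds to C9, the carbon with the acetoxy group.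

Result: `C=C[C:6]1=[N:3][O:8][C@@H:9](OC(C)=O)[C:2]1(C)C`, a five-membered ring running C6, N3, O8, C9, C2 and back to C6. Inside that ring, C6 and N3 share a double bond, and the vinyl group hangs on C6. C2 has four carbon neighbours: C6, C9 and the two methyls. C9 has two oxygens, O8 in the ring and the acetoxy oxygen outside it, plus its hydrogen, and it is a stereocentre as drawn. Nothing leaves: every atom of both partners ends up in the product. All of this is one step, and at the saddle point the reacting atoms form a ring of five atoms.

Energies are electronic, at B3LYP-D3(BJ)/def2-SVP; the barrier is counted from the complex of the two partners; each number in a solvent rests on single points at the gas-phase geometries and is set against the gas phase; 0.5 kcal/mol or less counts as about the same. For this step the calculation gives a barrier of 22.3 kcal/mol in the gas phase. Acetonitrile lowers the barrier by 1.2 kcal/mol in the conductor-like model and lowers it by 1.0 kcal/mol in SMD. Toluene lowers the barrier by 0.6 kcal/mol in the conductor-like model and lowers it by 0.1 kcal/mol in SMD: the second counts as about the same as in the gas phase. Of the two solvents in the conductor-like model, acetonitrile gives the lower barrier, by 0.6 kcal/mol. Charges are IAO charges. The labelled atoms are C6, N3 and O8 of the chain and C9 and C2 of the alkene; at them C6-C2 and O8-C9 form, C6-N3 drops to a double bond, C2-C9 drops to a single bond, and N3-O8 is drawn single on both sides. At the transition state the labelled atoms bear about as much charge, signs aside, as at the reactant end of the path. In every 100 steps computed alike whose labelled atoms bear about as much charge, signs aside, at the transition state, acetonitrile in the conductor-like model lowers the barrier in 51, raises it in 16 and leaves it about the same in 33: this step belongs to the 51 with the lower barrier; in SMD acetonitrile lowers this step's barrier.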